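How high is the barrier for the step below, and what does its transition state look like?

Start with what lay in front of the forecaster: the reaction as drawn, `N=[C:7](N)[NH2:1].C/[CH:9]=[N:8]\O>>[H]/N=[C:7](\N)[N:8](O)[C@H:9](C)[NH2:1]`, with the list of bonds that change, the level and the medium. Partner A is `C/[CH:9]=[N:8]\O`, which bears N8 and C9, and partner B is `N=[C:7](N)[NH2:1]`, which bears N1 and C7. On partner B, C7 carries three nitrogens, and N1 is one of them. On partner A, C9 carries a methyl group and is double-bonded to N8, and N8 carries a hydroxyl group. Two bonds form, C9-N1 and N8-C7. C7-N1 breaks, and C9-N8 drops to a single bond. The atoms C7, N1, C9 and N8 make up a ring of four atoms at the transition state. What the forecaster could not see was any number of the calculation.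

So let us follow its reasoning from the drawing alone. The forecaster reasoned that a four-centre exchange of this kind would be orbitally awkward. It reasoned that C7-N1 would be a strong bond to break, and it thought the delocalisation around C7 would have to be partly switched off for N1 to leave. The forecaster judged C9 a weak electrophile and N8 a modest nucleophile, so it expected little help from the substituents. The forecaster inferred a barrier of the kind a forbidden-type metathesis should have. The forecaster reasoned that C9 would have to rehybridise before the new bonds paid back. It concluded that the transition state would be late, with both forming bonds already fairly short. It expected N8-C7 to be the longer of the two because N8 should be the weaker nucleophile and C7 should be the more delocalised electrophile.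

Now we can turn to the calculation, beginning with the energy. Here the level is ωB97M-V/def2-TZVP//B3LYP-D3(BJ)/def2-SVP in the gas phase and the energies are given in electronic energy, unless something else is named; a barrier is counted from the separated molecules. The climb comes out as a barrier of 55.3 kcal/mol in electronic energy above the separated molecules at ωB97M-V/def2-TZVP//B3LYP-D3(BJ)/def2-SVP in the gas phase. The blind forecast of 52.0 kcal/mol for the barrier in electronic energy above the separated molecules at ωB97M-V/def2-TZVP//B3LYP-D3(BJ)/def2-SVP in the gas phase lies 3.3 kcal/mol under the calculated value.

Next, the geometry of the ring. Take the new bond on C9. The path runs to C9-N1 at 1.46 Å at the product end of the path, and the saddle point shows C9-N1 at 1.74 Å at the transition state. The forecast of 1.60 Å for C9-N1 is 0.14 Å shorter than the calculated value and counts as a hit.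

The other new bond sits on C7. The product side has N8-C7 at 1.40 Å at the product end of the path, and the saddle point has N8-C7 at 2.02 Å at the transition state. On this second distance, the forecast of 1.70 Å for N8-C7 is 0.32 Å shorter than the calculated value.

The bond that breaks starts from C7-N1 at 1.38 Å at the reactant end of the path and stands at C7-N1 at 1.54 Å at the transition state.

Lengths are one measure, and electrons give another. For that, the charges are IAO charges and the bond orders are of Wiberg's kind, in the IAO basis, at B3LYP-D3(BJ)/def2-SVP. The three forming and breaking bonds carry a bond order of 0.61 for C9-N1 at the transition state, a bond order of 0.35 for N8-C7 and a bond order of 0.82 for C7-N1. The bond drawn double in partner A shows a bond order of 1.23 for C9-N8.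

What about the frontier orbitals? Between the two partners, the gap from the HOMO of partner A to the LUMO of partner B at B3LYP-D3(BJ)/def2-SVP, 8.1 eV, is larger than the gap from the HOMO of partner B to the LUMO of partner A at B3LYP-D3(BJ)/def2-SVP, 6.3 eV. As for the charge, partner B has given up 0.17 e of charge at the transition state, and partner A has taken up 0.17 e of charge at the transition state.

Then comes the motion across the saddle point, which has a single imaginary frequency of 530i cm-1. C9-N1 makes up 73% of the stretching of the three forming and breaking bonds in the imaginary mode, N8-C7 makes up 23% of the stretching of the three forming and breaking bonds in the imaginary mode, and C7-N1 makes up 4% of the stretching of the three forming and breaking bonds in the imaginary mode. The path has a single stage.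

Last, we ask how far each bond has come. C9-N1 has covered 61% of the way to its product bond order at the transition state, and N8-C7 has covered 32% of the way to its product bond order. C7-N1 has covered 29% of the way to its product bond order. C9-N1 is further along than C7-N1 at the transition state. On average the three forming and breaking bonds stand at 41% of their change in bond order at the transition state. On the look of the saddle point, the blind forecast that the transition state would be late does not hold: the transition state is central.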